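`[H]/[N:3]=[C:1](/CO)[C:9](C)(O)[NH:8]C`

Notes to self on a shift-and-close step. The bonds change among four atoms, C1, N3, C9 and N8, and at the saddle point these reacting atoms form a ring of four. The starting material is `[H]/[N:3]=[C:1](/CO)[C:9](C)(O)[NH:8]C`. Here C1 is the imine carbon, doubly bonded to N3 and carrying the hydroxymethyl group. Its neighbour C9 carries a methyl group, a hydroxyl group and the methylamino nitrogen N8. The product is `C[NH:8][C:1]1(CO)[NH:3][C:9]1(C)O`.

Reading the two drawings against each other: C9-N8 breaks and N8-C1 forms, so the methylamino group moves from one carbon to the next one. C9-N3 forms as well, and C1-N3 drops to a single bond. C1, N3 and C9 are then joined pairwise, so the product holds a three-membered ring with one nitrogen in it. N8 ends up outside that ring, as a substituent on C1.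

The saddle point and the minima on both sides of it were optimised at B3LYP-D3(BJ)/def2-SVP. The other levels are single points on those structures. Convention for my energies: what follows is electronic energy at B3LYP-D3(BJ)/def2-SVP in the gas phase wherever nothing else is named, with each barrier counted from the minimum at the reactant end of the path.

Questions to keep in view. How high is the climb for a step that breaks one bond and makes two in so tight a circle? What does the number do when the level is swapped while the structures are kept? Does the reaction energy depend on the level too?

Shifts come before absolute values. Take away the D3(BJ) term and keep the basis set: set against B3LYP-D3(BJ)/def2-SVP, B3LYP/def2-SVP//B3LYP-D3(BJ)/def2-SVP moves the barrier, counted from the minimum at the reactant end of the path, by 0.4 kcal/mol, which counts as about the same, both in electronic energy in the gas phase. Then the remaining level: set against B3LYP-D3(BJ)/def2-SVP, ωB97M-V/def2-TZVP//B3LYP-D3(BJ)/def2-SVP raises the barrier, counted from the minimum at the reactant end of the path, by 1.9 kcal/mol, both in electronic energy in the gas phase.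

Now the barriers themselves, levels in the same order: keeping the structures of the saddle point and of the minima on both sides as B3LYP-D3(BJ)/def2-SVP gave them, the barrier in electronic energy above the minimum at the reactant end of the path in the gas phase is 65.9 kcal/mol at B3LYP-D3(BJ)/def2-SVP, 66.2 kcal/mol at B3LYP/def2-SVP and 67.8 kcal/mol at ωB97M-V/def2-TZVP.

Reaction energies get their own paragraph. At the geometry's own level the calculation finds a reaction energy in electronic energy between the minima at the two ends of the path at B3LYP-D3(BJ)/def2-SVP in the gas phase that comes to 13.6 kcal/mol. The single points without the D3(BJ) term yield a reaction energy in electronic energy between the minima at the two ends of the path at B3LYP/def2-SVP//B3LYP-D3(BJ)/def2-SVP in the gas phase that comes to 13.0 kcal/mol. For the remaining level the result is a reaction energy in electronic energy between the minima at the two ends of the path at ωB97M-V/def2-TZVP//B3LYP-D3(BJ)/def2-SVP in the gas phase that comes to 12.4 kcal/mol.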